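`CCO/N=C1\CCN(c2c(F)cc3c(=O)c([C:7](=O)[O-:1])cn(C4CC4)c3c2F)C[C@]1(C)CNC.[CH3:6][Cl:4]`

What sits on the reacting atoms? O1 carries the negative charge of a carboxylate group, and its carbon C7 stands on a ring carbon beside the ring carbonyl. Further out, the ring nitrogen bears a cyclopropyl group and the ring system carries two fluorine atoms. C6 is the carbon of a methyl group, bonded to three hydrogens and to Cl4. The reaction as drawn is `CCO/N=C1\CCN(c2c(F)cc3c(=O)c([C:7](=O)[O-:1])cn(C4CC4)c3c2F)C[C@]1(C)CNC.[CH3:6][Cl:4]>>CCO/N=C1\CCN(c2c(F)cc3c(=O)c([C:7](=O)[O:1][CH3:6])cn(C4CC4)c3c2F)C[C@]1(C)CNC.[Cl-:4]`.

As drawn, from left to right, this step is a displacement of halide from an alkyl halide by a carboxylate.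

Which bonds have to change? O1-C6 forms, joining the methyl carbon to the carboxylate oxygen. C6-Cl4 breaks, and chloride leaves. The product carries a methyl ester group where the substrate has its carboxylate group.

What would one expect from these structures? The forecaster reasoned that sharing the charge over two oxygens would weaken the carboxylate as a nucleophile. It also thought that the fluorinated ring would draw charge away and reduce reactivity further. The forecaster assumed that the anion would be fairly well bound to the chloromethane, and that this would enlarge a barrier counted from that pair. The forecaster concluded that the barrier should stand above that of a strongly basic anion. For the transition state, C6-Cl4 was expected to be stretched and O1-C6 to stand well above a normal ester single bond.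

How long are the two bonds at the transition state? In the reactant, the chloromethane shows a C6-Cl4 distance of 1.82 Å at the reactant end of the path. The saddle point has lengths of 2.00 Å for O1-C6 and 2.26 Å for C6-Cl4 at the transition state. The product shows an O1-C6 distance of 1.46 Å at the product end of the path. The blind forecast of 1.95 Å for O1-C6 at the transition state is 0.05 Å shorter than the calculated value and counts as a hit. On the leaving side, the forecast of 2.15 Å for C6-Cl4 is 0.11 Å shorter than the calculated value and counts as a hit.

What do the bonds look like in electronic terms? Here by bond order is meant the Wiberg bond order from GFN2-xTB, by charge the GFN2-xTB charge, on the potential's geometries. The optimised saddle point has an O1-C6 bond order of 0.36 at the transition state and a C6-Cl4 bond order of 0.51. C7 and O1 are drawn with a single bond on both sides of the reaction, and the same structure has a C7-O1 bond order of 1.42.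

How high is the barrier? For the energies, unless the sentence names something else, read every energy as electronic energy from OrbMol v2 in the gas phase and every barrier as measured from the complex of the two partners. No DFT was run here: OrbMol v2 is a neural network potential fitted to ωB97M-V/def2-TZVPD data; only one starting conformer was followed. The calculation finds a 15.6 kcal/mol barrier for this displacement. The blind forecast of 21.0 kcal/mol for the barrier lies 5.4 kcal/mol over the calculated value.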